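`c1ccc([N+:9](=[CH2:2])[O-:8])cc1.C/[CH:6]=[CH:7]\[N+](=O)[O-]`

Two bonds have to be made on this board, C2-C7 and O8-C6, and the reaction reads `c1ccc([N+:9](=[CH2:2])[O-:8])cc1.C/[CH:6]=[CH:7]\[N+](=O)[O-]>>C[C@H:6]1[O:8][N:9](c2ccccc2)[CH2:2][C@H:7]1[N+](=O)[O-]`. The step drawn here, read from left to right, is a 1,3-dipolar cycloaddition of a nitrone to an alkene. As drawn, nothing breaks outright: C2-N9 drops to a single bond and C7-C6 drops to a single bond.

Let us take the left side slowly. In the nitrone, N9 carries the phenyl ring, the oxygen O8 and the methylene end C2, with a double bond between C2 and N9, a formal plus charge on N9 and a formal minus charge on O8. The alkene has its double bond between C6 and C7; C6 carries a methyl group, C7 carries the nitro group, and the drawing places those two groups cis across the double bond. Now we walk round the ring that the new bonds close: C2, C7, C6, O8, N9, and back to C2, five atoms in all. In that ring the phenyl group stays on N9, the methyl group on C6 and the nitro group on C7, and N9 and O8 carry no formal charge any more. The transition state we follow is the exo one, named by the nitro group.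

To put numbers on this walk we need our conventions. The setting, unless another is named: electronic energy, B3LYP-D3(BJ)/def2-SVP, the gas phase, with a barrier measured from the complex of the two partners. Bond orders are Wiberg bond orders in the IAO basis.

Our eyes go to the atom pairs C2 with C7 and O8 with C6. 3% of the way along the stretch of the path in which the bonds change, the electronic energy at B3LYP-D3(BJ)/def2-SVP in the gas phase lies 2.2 kcal/mol above the complex of the two partners; C2-C7 measures 2.79 Å (bond order 0.06), O8-C6 measures 2.45 Å (0.09).

Where on the stretch does the transition state lie? The transition state is reached at 47% of the stretch of the path in which the bonds change. And how far have the two forming bonds come there? At the transition state the two forming bonds stand, on average, at 35% of their change in bond order; under 40% counts as early and over 60% as late, so it is early; the per cent of the stretch measures something else, the place on the way. How high is that saddle point? The climb comes out as a barrier of 7.7 kcal/mol at B3LYP-D3(BJ)/def2-SVP in the gas phase, in electronic energy, above the complex of the two partners, with a barrier of 10.1 kcal/mol at ωB97M-V/def2-TZVP//B3LYP-D3(BJ)/def2-SVP in the gas phase, in electronic energy, above the complex of the two partners beside it.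

Do O8-C6 and C2-C7 change together or one after the other? Along the path O8-C6 and C2-C7 change together.

We go back to the atom pairs C2 with C7 and O8 with C6, on the far side of the saddle point. 74% of the way along the stretch of the path in which the bonds change, the electronic energy at B3LYP-D3(BJ)/def2-SVP in the gas phase lies 1.3 kcal/mol below the complex of the two partners; C2-C7 measures 1.92 Å (bond order 0.69), O8-C6 measures 1.75 Å (0.69). Mind you, the point at 74% of that stretch is not the path's end: its energy stands 26.9 kcal/mol above the minimum at the product end of the path. The step carries a reaction energy of -28.2 kcal/mol at B3LYP-D3(BJ)/def2-SVP in the gas phase, in electronic energy, between the minima at the two ends of the path.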